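Question: which bonds change in the step `CC(=O)O[c:2]1[cH:10]cc[c:9]([O:1][CH2:4][CH:3]=[CH2:7])[cH:5]1>>CC(=O)O[C:2]1=[CH:10]C=C[C:9](=[O:1])[C@@H:5]1[CH2:7][CH:3]=[CH2:4]`, and how high is its barrier?

One bond has to be made and one broken: C5-C7 forms and O1-C4 breaks. In the reactant, O1 joins ring carbon C9 to the allyl group, whose chain runs C4, C3, C7, with its double bond between C3 and C7. C5 is the ring carbon that stands between C9 and C2, and C2 bears the acetoxy group. The allyl chain leaves oxygen at its C4 end and arrives on carbon at its C7 end, so the chain is attached the other way round in the product. Inside the chain, C4-C3 rises to a double bond and C3-C7 drops to a single bond.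

The ring has to answer these changes. C9-O1 rises to a double bond, which makes C9 a ketone carbon. C5 now carries the allyl group and still holds its hydrogen, so it is a saturated ring carbon and a stereocentre in the product. C5-C9 and C2-C5 each drop to a single bond, while C10-C2 rises to a double bond. The acetoxy group stays on C2, and no bond to hydrogen changes. The benzene ring of the reactant has become a cyclohexadienone, still a ring of six carbons.

These changes belong to the same step. At its saddle point the six atoms O1, C4, C3, C7, C5 and C9 form a ring with a chair shape, and C2 and C10 stand outside that ring.

Energies are electronic, at B3LYP-D3(BJ)/def2-SVP; the barrier is counted from the minimum at the reactant end of the path; each number in a solvent rests on single points at the gas-phase geometries and is set against the gas phase; 0.5 kcal/mol or less counts as about the same.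

The calculation finds a barrier of 33.5 kcal/mol in the gas phase.

With the conductor-like model, acetonitrile lowers the barrier by 1.7 kcal/mol; toluene lowers it by 0.9 kcal/mol.

With SMD, acetonitrile lowers the barrier by 1.3 kcal/mol; toluene lowers it by 0.7 kcal/mol.

For each solvent the two continuum models, the conductor-like one and SMD, give barriers within 0.5 kcal/mol of each other.

By charge is meant the IAO charge.

The labelled atoms are O1, the three allyl carbons C4, C3 and C7, and the four neighbouring ring carbons C9, C5, C2 and C10; at them C5-C7 forms, O1-C4 breaks, C9-O1, C4-C3 and C10-C2 each rises to a double bond, and C5-C9, C3-C7 and C2-C5 each drops to a single bond.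

Signs aside, the labelled atoms bear 0.18 e more charge at the transition state than at the reactant end of the path.

Take 100 steps computed alike whose labelled atoms bear over 0.10 e more charge, signs aside, at the transition state: acetonitrile in the conductor-like model lowers the barrier in 64 of them, leaves it about the same in 21 and raises it in 15; this step is among the 64 with the lower barrier; in SMD acetonitrile lowers this step's barrier.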